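Look at the two reactants as drawn before you think about any energy. One is `[O:3]=[CH2:11]`, a carbonyl group whose carbon C11 carries two hydrogens and nothing else. The other is `[H]/N=[CH:12]/[CH2:9][CH3:8]`, an imine whose carbon C12 bears one hydrogen and an ethyl group, with C9 next to C12 and the methyl carbon C8 beyond it.

What does channel 1 ask of these atoms? Here it is in full: `[O:3]=[CH2:11].[H]/N=[CH:12]/[CH2:9][CH3:8]>>[CH2:8]=[CH2:9].[H]/N=[CH:12]/[O:3][CH3:11]`. The bond C12-O3 forms and C11-H8 forms, while H8-C8 breaks and C12-C9 breaks. The reacting atoms make a ring of six, and the products are `C=C` and `[H]/N=C/OC`.

And channel 2? Read `[H]/[N:5]=[CH:12]/[CH2:9]C.O=[CH2:11]>>C[CH2:9][CH2:12][NH:5][CH:11]=O`. The bond N5-C11 forms, C9-H11 forms and C12-H9 forms, while C11-H11 breaks and C9-H9 breaks. Again the reacting atoms make a ring of six, and there is one product, `CCCNC=O`.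

A forecaster who saw only these structures weighed the fork. The forecaster reasoned that channel 1 is a well-aligned group transfer within one ring. It reasoned that the two pi systems would help to spread charge around that ring, though cleaving a carbon-carbon bond should be costly. The forecaster thought that channel 2 would have to couple a hydrogen shift between neighbouring carbons, expected to have poor overlap, with a second hydrogen transfer and the nitrogen-carbon bond formation. The forecaster expected that channel 1 would have the lower barrier, by a wide gap.

Now to the saddle points. A word on the measures: the charges are IAO charges and the bond orders are of Wiberg's kind, in the IAO basis, at B3LYP-D3(BJ)/def2-SVP on the data set's geometries. For channel 1, on average the four forming and breaking bonds stand at 45% of their change in bond order at the transition state of channel 1. Which of its bonds stands out? On the new bond to oxygen: at the transition state of channel 1, C12-O3 is further along than C12-C9, and at the transition state of channel 1, C12-C9 is further along than H8-C8. On the two bonds to the hydrogen: H8-C8 and C11-H8 are about equally far along at the transition state of channel 1. For channel 2, on average the several forming and breaking bonds stand at 43% of their change in bond order at the transition state of channel 2. On its nitrogen-carbon bond: at the transition state of channel 2, N5-C11 is further along than C11-H11. On the formyl hydrogen: at the transition state of channel 2, C11-H11 and C9-H11 are about equally far along. On the other hydrogen: at the transition state of channel 2, C9-H11 is less advanced than C9-H9. Overall, the transition state is central in both channels.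

How high are the barriers? The convention comes before any number: unless something else is named, an energy here is an electronic energy at B3LYP-D3/TZVP in the gas phase, and a barrier is counted from the separate reactants, each as the data set optimised it on its own. The energies are the RGD1 data set's own, at B3LYP-D3/TZVP; the set assigned each saddle point to its reaction with a trained classifier and reports no path followed from any of them at a DFT level; bond orders and charges are ours, at B3LYP-D3(BJ)/def2-SVP on the data set's geometries. On which barrier lies where: the blind forecast that channel 1 would have the lower barrier holds: the barrier in electronic energy at B3LYP-D3/TZVP in the gas phase (above the separate reactants, each as the data set optimised it on its own) on channel 1, 65.9 kcal/mol, is lower than that on channel 2, 69.2 kcal/mol. The calculation finds that the barrier in electronic energy at B3LYP-D3/TZVP in the gas phase (above the separate reactants, each as the data set optimised it on its own) of channel 2 lies 3.3 kcal/mol above that of channel 1. On the size of that gap: the blind forecast of 25.0 kcal/mol for the gap by which channel 1 would lie below the other, both barriers taken in electronic energy at B3LYP-D3/TZVP in the gas phase (above the separate reactants, each as the data set optimised it on its own), came out 21.7 kcal/mol too large. By these numbers, channel 1 is favoured over channel 2, of the channels that the data set holds from this reactant. For the two product sides the calculation finds that the reaction energy in electronic energy at B3LYP-D3/TZVP in the gas phase (between the molecules of the two sides, each as the data set optimised it on its own) on channel 1, 5.3 kcal/mol, is higher than that on channel 2, -40.6 kcal/mol.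

What sets the two saddle points apart at the imine carbon, the one atom that both rings share beside C9 and C11? The calculation finds that the charge on C12 at the transition state of channel 1, 0.18 e, is more positive than that at the transition state of channel 2, -0.06 e. Does the charge on C12 go along with the barrier here? In this pair the lower barrier in electronic energy at B3LYP-D3/TZVP in the gas phase goes with the more positive charge on C12 at the transition state.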